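`[H]/N=C(/C)N(C)[C:9](=C)[N+:6]#[C-:3]`

C9-C3 has to be made and C9-N6 has to be broken in `[H]/N=C(/C)N(C)[C:9](=C)[N+:6]#[C-:3]>>[H]/N=C(/C)N(C)[C:9](=C)[C:3]#[N:6]`. In this step, as in every member of its class, a carbon-carbon bond forms and a carbon-nitrogen bond breaks; the members are steps that start from one molecule, all from a public data set and recomputed here. The class takes in which changing bonds share an atom and leaves out all else in a structure; in size the members go up to 10 non-hydrogen atoms.

What is the starting molecule? It is an open chain. At one end stands an imine nitrogen bearing hydrogen, joined by a double bond to a carbon that also carries a methyl group. That carbon is bonded to a second nitrogen, which bears a methyl group of its own and links on to C9.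

What sits at the reacting atoms? C9 is a vinyl carbon: a double bond joins it to a terminal methylene group, and single bonds join it to the methylated nitrogen and to N6. N6 bears the formal positive charge and a triple bond to C3. C3 is the terminal atom of this isocyano group and bears the formal negative charge.

What is new in the product? The product has no formal charges. Its new bond is C9-C3: C9 now bears C3 where it bore N6, and C3 with N6 as its terminal atom forms a cyano group.

In this class one molecule passes through the saddle point; level, geometries and harmonic frequencies: B3LYP-D3(BJ)/def2-SVP, gas phase; both barriers count from the minimum at the reactant end of the path. Zero-point energy is what a molecule's vibrations keep at absolute zero; a barrier takes in its change from starting point to saddle point. This step's barrier: 38.2 kcal/mol in electronic energy, 36.5 kcal/mol with zero-point energy; the correction is -1.7 kcal/mol. Among 135 steps of this class the correction runs from -2.8 kcal/mol to -1.0 kcal/mol in four cases of five, with -1.7 kcal/mol as its median; the step told here lies inside that range. With 1.7 kcal/mol taken off, the electronic barrier met the barrier with zero-point energy within 1.1 kcal/mol in at least four of five counted steps; the same serves for a further step of the class. 38.2 kcal/mol less 1.7 kcal/mol leaves 36.5 kcal/mol; computed: 36.5 kcal/mol; the gap, 0.0 kcal/mol, lies inside the margin.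

How often such an estimate holds was counted on some computed cases of the class; for further cases it may hold less often.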